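`Cc1ccc([NH2+:4][BH3-:6])cc1.[CH2:2]=[O:1]`

Question: how high is the barrier in each of five members of one reaction that differ in the group on N4, and what else can be compared between them?

The 4-methylphenyl member is drawn as `Cc1ccc([NH2+:4][BH3-:6])cc1.[CH2:2]=[O:1]>>Cc1ccc([NH:4][BH2:6])cc1.[CH3:2][OH:1]`. N4 carries H4, B6 and the varied group, and B6 carries H6 and two other hydrogens. In the reactant N4 has a formal positive charge and B6 a formal negative charge. The partner in all five members is `[CH2:2]=[O:1]`, with C2 doubly bonded to O1. Two bonds form, H4-O1 and H6-C2, and two break, H4-N4 and B6-H6, while C2-O1 drops to a single bond. The products in this member are `BNc1ccc(C)cc1` and `CO`, and both formal charges are gone.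

The varied group sits directly on N4, the atom that gives up H4 and stays bonded to B6. Three members join N4 to an open-chain carbon. In `[BH3-:6][NH2+:4]C[Si](C)(C)C` and `[BH3-:6][NH2+:4]COC` this is a methylene carbon that bears silicon or oxygen, and in `[BH3-:6][NH2+:4]C(C)(C)C` it is a carbon with three methyl groups. Two members join N4 to a ring carbon, with a methyl group in `[BH3-][NH2+]c1ccc(C)cc1` and a methoxy group in `[BH3-][NH2+]c1ccc(OC)cc1` at the ring position opposite.

The forecaster reasoned that the transfer of H6 to C2 would largely set the barrier. The forecaster argued that density pushed toward B6 by the group on N4 would make H6 more hydridic. The forecaster judged that the acidity of the H4-N4 bond and the stabilization of the emerging product would be secondary factors. The forecaster expected that the (trimethylsilyl)methyl member would have the lowest barrier, with silicon releasing density through the methylene carbon. The tert-butyl member should come second, as a weaker donor. The methoxymethyl member should come third, with its oxygen draining density from the nitrogen-boron unit. The two aryl members should have the highest barriers, with a ring on the charged nitrogen leaving boron least hydridic. The forecaster expected that the 4-methoxyphenyl member would sit a little below the 4-methylphenyl member, and that this one would have the highest barrier of the five.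

Unless something else is named, an energy here is an electronic energy at ωB97M-V/def2-TZVP on geometries from B3LYP-D3(BJ)/def2-SVP in the gas phase, and a barrier is counted from the complex of the two partners.

On the barriers themselves, the blind forecast that the barriers would rise in the order the (trimethylsilyl)methyl member, the tert-butyl member, the methoxymethyl member, the 4-methoxyphenyl member and the 4-methylphenyl member does not hold: in rising order of the barrier in electronic energy above the complex of the two partners at ωB97M-V/def2-TZVP//B3LYP-D3(BJ)/def2-SVP in the gas phase: the tert-butyl member, 9.9 kcal/mol; the 4-methoxyphenyl member, 11.1 kcal/mol, and the 4-methylphenyl member, 11.3 kcal/mol, and the (trimethylsilyl)methyl member, 11.6 kcal/mol, and the methoxymethyl member, 11.7 kcal/mol, about the same. The five values span a range of 1.8 kcal/mol between the lowest and the highest value of the barrier in electronic energy above the complex of the two partners at ωB97M-V/def2-TZVP//B3LYP-D3(BJ)/def2-SVP in the gas phase in the series. A second set of barriers spans a range of 1.8 kcal/mol between the lowest and the highest value of the barrier in electronic energy above the complex of the two partners at B3LYP-D3(BJ)/def2-SVP in the gas phase in the series. Within it stands a barrier for the tert-butyl member of 5.6 kcal/mol in electronic energy above the complex of the two partners at B3LYP-D3(BJ)/def2-SVP in the gas phase. Beside that comes a barrier for the methoxymethyl member of 7.4 kcal/mol in electronic energy above the complex of the two partners at B3LYP-D3(BJ)/def2-SVP in the gas phase.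

The next quantity to compare is the reaction energy. Starting with the aryl pair, the calculation has a reaction energy of -24.4 kcal/mol in electronic energy between the minima at the two ends of the path at ωB97M-V/def2-TZVP//B3LYP-D3(BJ)/def2-SVP in the gas phase for the 4-methylphenyl member. Beside it stands a reaction energy of -24.3 kcal/mol in electronic energy between the minima at the two ends of the path at ωB97M-V/def2-TZVP//B3LYP-D3(BJ)/def2-SVP in the gas phase for the 4-methoxyphenyl member. The two groups joined through a methylene carbon come with a reaction energy of -23.3 kcal/mol in electronic energy between the minima at the two ends of the path at ωB97M-V/def2-TZVP//B3LYP-D3(BJ)/def2-SVP in the gas phase for the (trimethylsilyl)methyl member. Then there is a reaction energy of -22.5 kcal/mol in electronic energy between the minima at the two ends of the path at ωB97M-V/def2-TZVP//B3LYP-D3(BJ)/def2-SVP in the gas phase for the methoxymethyl member. The remaining open-chain group brings a reaction energy of -22.1 kcal/mol in electronic energy between the minima at the two ends of the path at ωB97M-V/def2-TZVP//B3LYP-D3(BJ)/def2-SVP in the gas phase for the tert-butyl member.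

How far have the bonds come at the saddle point? The bond orders are of Wiberg's kind, in the IAO basis and the charges are IAO charges, at B3LYP-D3(BJ)/def2-SVP. The transition state is early in all five members. The optimised structures have lengths of 1.40 Å for H4-O1 and 1.38 Å for H6-C2 and 1.13 Å for H4-N4 and 1.38 Å for B6-H6 at the transition state of the tert-butyl member. Next to these stand lengths of 1.42 Å for H4-O1 and 1.40 Å for H6-C2 and 1.11 Å for H4-N4 and 1.37 Å for B6-H6 at the transition state of the (trimethylsilyl)methyl member. At the transition state of the tert-butyl member, B6-H6 is further along than H4-O1. H4-O1 and H4-N4 are about equally far along at the transition state of the tert-butyl member.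

The atom that bears the varied group remains to be compared. N4 itself carries a charge of -0.29 e on N4 at the transition state of the (trimethylsilyl)methyl member, a charge of -0.30 e on N4 at the transition state of the tert-butyl member and a charge of -0.32 e on N4 at the transition state of the methoxymethyl member.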